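In `CC(C)(C)[C:10]1=[CH:7][C@:8]2(C)[N:11]=[N:2][C@H:3]1[N:4]=[N:9]2>>CC(C)(C)[c:10]1[cH:3][n:2][n:11][c:8](C)[cH:7]1.[N:4]#[N:9]`, the bonds C8-N9 and N4-C3 have to break, and no pair of unbonded atoms has to join.

The step drawn here, read from left to right, is a retro-Diels-Alder loss of dinitrogen from the bicyclic adduct of an azine and an alkyne.

What does the reactant `CC(C)(C)[C:10]1=[CH:7][C@:8]2(C)[N:11]=[N:2][C@H:3]1[N:4]=[N:9]2` look like? It is a bicycle with two bridgehead carbons, C3 and C8, linked by three bridges of two atoms each: a carbon-carbon double bond between C10 and C7, a nitrogen-nitrogen double bond between N2 and N11, and a second one between N4 and N9.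

What sits on the atoms of the reacting frame? C3 bears a hydrogen and C8 a methyl group; C10 bears a tert-butyl group and C7 a hydrogen.

Which fragment leaves? N4 and N9 depart as dinitrogen `[N:4]#[N:9]`, where N9-N4 is a triple bond.

What is new in the remainder? The two other bridges now make up one six-membered ring, the pyridazine `C[c:8]1[cH:7][c:10](C(C)(C)C)[cH:3][n:2][n:11]1`. Around this ring, C8-N11, C8-C7, C3-N2 and C3-C10, all single in the reactant, gain double-bond character.

The geometries come from B3LYP-D3(BJ)/def2-SVP; the barriers, electronic energies in the gas phase, count from the reactant at its lowest located minimum. This step's barrier is 1.4 kcal/mol at B3LYP-D3(BJ)/def2-SVP and 2.3 kcal/mol at ωB97M-V/def2-TZVP: it moves by +0.9 kcal/mol. The moves of 54 steps computed alike in its class have the median +0.9 kcal/mol; between +0.7 kcal/mol and +1.1 kcal/mol fall eight of ten moves: this step lies inside that span. For a next step computed alike, put the ωB97M-V/def2-TZVP barrier at the B3LYP-D3(BJ)/def2-SVP barrier plus the class's median, allowance 0.2 kcal/mol: of the steps counted, eight of ten or more bear that out. If nothing is added, this step's barrier at B3LYP-D3(BJ)/def2-SVP is 0.9 kcal/mol off the one at ωB97M-V/def2-TZVP; counting the median in, the sum is 2.3 kcal/mol, the distance 0.0 kcal/mol: within the allowance. This step is one of the 54 steps counted.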